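The groups at the reacting atoms can be read from the reaction as drawn: `[F:1][C:3][F:8].O=C(C(F)(F)F)[C:7]#[C:2]c1ccccc1>>O=C(C(F)(F)F)[C:7]1=[C:2](c2ccccc2)[C@:3]1([F:1])[F:8]`.

The step drawn here, read from left to right, is an addition of a singlet carbene to an alkyne (a cyclopropene forms).

What does each reacting atom carry? In the carbene, C3 has two neighbours, the fluorine atoms F1 and F8, and no hydrogen. Neither reactant carries a formal charge. The other reactant is an alkyne with a triple bond between C7 and C2, and neither end of that triple bond bears a hydrogen. C2 carries a phenyl ring. C7 carries the carbonyl carbon of a ketone, whose other group is a trifluoromethyl group.

Which bonds change, and between which atoms? C3-C7 forms, and C3-C2 forms in the same step. C7-C2, a triple bond in the alkyne, drops to a double bond. Every atom of the two reactants appears in the product, and no second product is drawn.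

What stands at these atoms in the product? The product holds one three-membered ring of carbon atoms. C3 has four neighbours, F1, F8, C7 and C2, each joined by a single bond. C2 has three neighbours: C7, C3 and a carbon of the phenyl ring. C7 also has three: C2, C3 and the carbonyl carbon.

All barriers rest on electronic energies from B3LYP-D3(BJ)/def2-SVP; nothing was optimised in a solvent model: the gas-phase geometries are kept, and the energy in such a model is computed on them as they are; a barrier is counted from the separated molecules.

This step's barrier is 6.4 kcal/mol in a conductor-like polarizable continuum model of acetonitrile and 5.1 kcal/mol in the SMD (solvation model based on density) continuum model of acetonitrile, and the shift is -1.3 kcal/mol.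

Taking the 95 counted steps of the class together, the median shift of the barrier is -1.9 kcal/mol; eight of ten lie between -2.2 kcal/mol and -1.3 kcal/mol; this step, itself counted, lies at the upper edge of that span.

For a further step that belongs to this class, the barrier in the conductor-like model of acetonitrile less 1.9 kcal/mol serves as the estimate of the one in the SMD model of acetonitrile; that estimate has a margin of 0.6 kcal/mol (so far does the span reach from its median); the margin takes up the spread of the shift: how near a continuum model comes to a real solvent is another matter.

Taking this step as the case, 6.4 kcal/mol less 1.9 kcal/mol is 4.5 kcal/mol; the calculation in the SMD model of acetonitrile gives 5.1 kcal/mol, and that leaves 0.6 kcal/mol, inside the margin; had nothing been taken off, 1.3 kcal/mol would lie between the two.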